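`C/[N+:8]([O-:9])=[CH:2]/c1ccc(F)cc1.N#C[C:3]#[C:5]C#N`

The ring of five reacting atoms at the transition state, C2, C3, C5, O9 and N8, belongs to this reaction: `C/[N+:8]([O-:9])=[CH:2]/c1ccc(F)cc1.N#C[C:3]#[C:5]C#N>>C[N:8]1[O:9][C:5](C#N)=[C:3](C#N)[C@@H:2]1c1ccc(F)cc1`. One partner, a nitrone, contributes three of these atoms: C2, N8 and O9 in a row. N8 carries the methyl group and a formal positive charge, O9 carries a formal negative charge, and C2 is double-bonded to N8 and bears one hydrogen and the para-fluorophenyl ring. The other partner contributes C3 and C5, the carbons of a triple bond, and each of them bears a cyano group. That alkyne is the same at both ends, so the labels C3 and C5 are a matter of bookkeeping: whichever end meets C2, the constitution of the product is one and the same.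

The ends of the three-atom unit are C2 and O9, and the ends of the alkyne are C3 and C5, so the drawn structures leave two contacts to make. The reaction therefore makes two new bonds, C2-C3 and O9-C5, in the same step. What happens to the bonds already present can be read from the product as drawn. C2-N8 drops to a single bond. C3-C5 drops to a double bond, which stays in the new ring between the two cyano-bearing carbons. N8-O9 is drawn as a single bond on both sides. In the product N8 and O9 carry no formal charge, and C2 is a stereocentre bearing hydrogen, the aryl ring, N8 and C3. The height of the barrier for this step comes from the calculation.

Each number in a solvent rests on single points at the gas-phase geometries, in electronic energy at B3LYP-D3(BJ)/def2-SVP, and is set against the gas phase; the barrier is counted from the complex of the two partners; up to 0.5 kcal/mol counts as about the same. For this step the calculation finds a barrier of 13.2 kcal/mol in the gas phase. For acetonitrile, the conductor-like model lowers the barrier by 1.8 kcal/mol; SMD lowers it by 2.3 kcal/mol. For toluene, the conductor-like model lowers the barrier by 0.9 kcal/mol; SMD lowers it by 1.0 kcal/mol. Acetonitrile leaves the barrier 0.9 kcal/mol below where toluene leaves it, both in the conductor-like model. Charges are IAO charges. The labelled atoms are, as drawn, the nitrone carbon C2, nitrogen N8 and oxygen O9 and the alkyne carbons C3 and C5; at them C2-C3 and O9-C5 form, C2-N8 drops to a single bond, C3-C5 drops to a double bond, and N8-O9 is drawn single on both sides. At the transition state the labelled atoms bear 0.20 e less charge, signs aside, than at the reactant end of the path. In every 100 steps computed alike whose labelled atoms bear over 0.10 e less charge, signs aside, at the transition state, acetonitrile in the conductor-like model lowers the barrier in 31, raises it in 33 and leaves it about the same in 36: this step belongs to the 31 with the lower barrier; in SMD acetonitrile lowers this step's barrier.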